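In `CS[C:5](=[S:4])[O:1][CH2:3]/[CH:2]=[CH:9]/[N+](=O)[O-]>>CS[C:5]([S:4][C@H:9]([N+](=O)[O-])[CH:2]=[CH2:3])=[O:1]` your eye goes to two bonds: S4-C9 forms and O1-C3 breaks. Follow the atoms round the reactant. S4 is bonded to C5, C5 to O1, O1 to C3, C3 to C2 and C2 to C9, and the new bond from C9 to S4 closes the loop. C9 is the carbon that carries the nitro group. What else must change in the drawing? C5-O1 rises to a double bond and S4-C5 drops to a single bond, while C3-C2 rises to a double bond and C2-C9 drops to a single bond. The step drawn here, read from left to right, is a [3,3] rearrangement of an O-allylic thiono compound to the S-allylic thiolo compound, drawn as one step. At the saddle point of the calculation, the reacting atoms form a ring of six atoms, in a chair.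

Now your questions. How high is that saddle point? From where do you count it? What happens to the number at another level of theory, and what happens in a surrounding medium?

Fix the terms to begin with: here the level is ωB97M-V/def2-TZVP//B3LYP-D3(BJ)/def2-SVP in the gas phase, energies are told in electronic energy and a barrier is measured from the reactant at its lowest located minimum, save where something else is named. The calculation gives a 35.4 kcal/mol barrier in electronic energy above the reactant at its lowest located minimum at ωB97M-V/def2-TZVP//B3LYP-D3(BJ)/def2-SVP in the gas phase.

Where does the count start? There is one molecule here, and the minimum at the reactant end of the path is a starting point of its own. From that minimum you get a 35.4 kcal/mol barrier in electronic energy above the minimum at the reactant end of the path at ωB97M-V/def2-TZVP//B3LYP-D3(BJ)/def2-SVP in the gas phase.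

Next, hold the geometries still and vary the level: the barrier in electronic energy above the reactant at its lowest located minimum in the gas phase, always with the saddle point and the minima on both sides as optimised at B3LYP-D3(BJ)/def2-SVP, comes to 29.7 kcal/mol at B3LYP-D3(BJ)/def2-SVP, 32.2 kcal/mol at B3LYP/6-31G(d), 28.4 kcal/mol at B3LYP-D3(BJ)/def2-TZVP, 34.8 kcal/mol at ωB97X-D/6-311+G(d,p) and 35.4 kcal/mol at ωB97M-V/def2-TZVP. Measure each one against the level that made those geometries. From B3LYP-D3(BJ)/def2-SVP to B3LYP/6-31G(d)//B3LYP-D3(BJ)/def2-SVP the barrier, counted from the reactant at its lowest located minimum, rises by 2.5 kcal/mol; both barriers are in electronic energy in the gas phase. The second comparison runs like this: from B3LYP-D3(BJ)/def2-SVP to B3LYP-D3(BJ)/def2-TZVP//B3LYP-D3(BJ)/def2-SVP the barrier, counted from the reactant at its lowest located minimum, falls by 1.3 kcal/mol; both barriers are in electronic energy in the gas phase. And the third? From B3LYP-D3(BJ)/def2-SVP to ωB97X-D/6-311+G(d,p)//B3LYP-D3(BJ)/def2-SVP the barrier, counted from the reactant at its lowest located minimum, rises by 5.1 kcal/mol; both barriers are in electronic energy in the gas phase.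

What about a medium around the molecule? Take the polar one of the pair on hand, with each of its two models. At B3LYP-D3(BJ)/def2-SVP, in electronic energy, a conductor-like polarizable continuum model of acetonitrile in place of the gas phase lowers the barrier, counted from the reactant at its lowest located minimum, by 1.1 kcal/mol. The second model gives its own answer: at B3LYP-D3(BJ)/def2-SVP, in electronic energy, the SMD (solvation model based on density) continuum model of acetonitrile in place of the gas phase lowers the barrier, counted from the reactant at its lowest located minimum, by 1.2 kcal/mol. Now turn to the other medium. At B3LYP-D3(BJ)/def2-SVP, in electronic energy, a conductor-like polarizable continuum model of toluene in place of the gas phase moves the barrier, counted from the reactant at its lowest located minimum, by 0.6 kcal/mol: the two values count as about the same. Its second model completes the set: at B3LYP-D3(BJ)/def2-SVP, in electronic energy, the SMD (solvation model based on density) continuum model of toluene in place of the gas phase moves the barrier, counted from the reactant at its lowest located minimum, by 0.3 kcal/mol: the two values count as about the same.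

So where does the step lead? The path has a reaction energy of 0.7 kcal/mol in electronic energy between the minima at the two ends of the path at B3LYP-D3(BJ)/def2-SVP in the gas phase. It also has a reaction energy of -0.4 kcal/mol in electronic energy between the minima at the two ends of the path at ωB97M-V/def2-TZVP//B3LYP-D3(BJ)/def2-SVP in the gas phase.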